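Which bonds have to be made and broken in `C[O:7][C:9](=O)[NH:8][CH2:4]C>>C[O:7][CH2:4]C.O=[C:9]=[NH:8]`? C4-O7 forms, and C4-N8 and C9-O7 break. N8-C9 rises to a double bond. Read off the drawing, O7 moves from C9 to C4 and takes its methyl group with it, N8 keeps its hydrogen, and C9 keeps its carbonyl oxygen. Two molecules come out of one.

The drawing says nothing about energy, so a sceptic starts by asking where the structures come from. The saddle point and the minima on both sides were optimised at B3LYP-D3(BJ)/def2-SVP, in the gas phase. At that saddle point the reacting atoms C4, O7, C9 and N8 form a ring of four atoms. Every other level is a single point on those same structures. That leaves open questions. How high is the barrier at each level? How far apart do the two minima stand? And by how much does each single point differ from the level that found the structures?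

A barrier is a number at some level, and its zero has to be named too. Barriers are counted from the minimum at the reactant end of the path; unless something else is named they are given in electronic energy, in the gas phase, at B3LYP-D3(BJ)/def2-SVP. How high, then, is the saddle point at the level that found it? The calculation arrives at a barrier in electronic energy above the minimum at the reactant end of the path at B3LYP-D3(BJ)/def2-SVP in the gas phase that comes to 89.5 kcal/mol.

The next question goes to a single point on the same basis set. Its answer is a barrier in electronic energy above the minimum at the reactant end of the path at B3LYP/def2-SVP//B3LYP-D3(BJ)/def2-SVP in the gas phase that comes to 90.9 kcal/mol.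

What of a different functional and a different basis set? A single point of that kind brings a barrier in electronic energy above the minimum at the reactant end of the path at M06-2X/def2-TZVP//B3LYP-D3(BJ)/def2-SVP in the gas phase that comes to 93.9 kcal/mol.

The two ends of the path need their own check. How far apart do the minima stand? On the optimised structures themselves the answer is a 27.2 kcal/mol reaction energy in electronic energy between the minima at the two ends of the path at B3LYP-D3(BJ)/def2-SVP in the gas phase.

Next in line is the single point on the same basis set. It yields a 26.6 kcal/mol reaction energy in electronic energy between the minima at the two ends of the path at B3LYP/def2-SVP//B3LYP-D3(BJ)/def2-SVP in the gas phase.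

Then comes the single point on the other basis set. It delivers a 25.9 kcal/mol reaction energy in electronic energy between the minima at the two ends of the path at M06-2X/def2-TZVP//B3LYP-D3(BJ)/def2-SVP in the gas phase.

Back at the saddle point, one question is left: which way does each single point differ, and by how much? Set against B3LYP-D3(BJ)/def2-SVP, B3LYP/def2-SVP//B3LYP-D3(BJ)/def2-SVP raises the barrier, counted from the minimum at the reactant end of the path, by 1.3 kcal/mol, both in electronic energy in the gas phase. For the remaining level, set against B3LYP-D3(BJ)/def2-SVP, M06-2X/def2-TZVP//B3LYP-D3(BJ)/def2-SVP raises the barrier, counted from the minimum at the reactant end of the path, by 4.3 kcal/mol, both in electronic energy in the gas phase.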